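Start with what you can read off the drawing, before any energy enters. Here are the two molecules with their reacting atoms labelled: `C1C[N+:1]([O-:5])=[CH:8]C1` and `COC(=O)CC[C:7]#[CH:6]`. The ring molecule has five ring atoms. N1 stands in the ring and bears a positive formal charge, and O5, hanging on N1, bears the negative one. C8 is a ring carbon with one hydrogen, joined to N1 by a double bond and on its other side to a ring methylene. Now look at the other molecule. C6 is the bare end of the triple bond and holds a hydrogen. C7 carries a chain of two methylenes, and the chain ends in the ester group.

What can these two do? The two ends C8 and O5 must each find one carbon of the triple bond, and you can pair them in two ways. One way is the path named substituted carbon at carbon: `C1C[N+:1]([O-:5])=[CH:8]C1.COC(=O)CC[C:7]#[CH:6]>>COC(=O)CC[C:7]1=[CH:6][O:5][N:1]2CCC[C@H:8]21`. Here C8-C7 forms and O5-C6 forms. The other way is the path named substituted carbon at oxygen: `C1C[N+:1]([O-:5])=[CH:8]C1.COC(=O)CC[C:7]#[CH:6]>>COC(=O)CC[C:7]1=[CH:6][C@H:8]2CCC[N:1]2[O:5]1`. Here C8-C6 forms and O5-C7 forms. Both paths give a new ring of five atoms fused to the old ring, and in both C8-N1 drops to a single bond and C6-C7 drops to a double bond. The two products differ in one thing: the neighbour of the chain-bearing carbon C7 is C8 in the one and O5 in the other.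

Which pairing would you back from the structures alone? The forecaster reasoned that the ester group stood too far down the chain to pull on the triple bond. It thought that the chain on C7 would push electron density toward C6. It reasoned that the lowest empty orbital of the alkyne would then have its larger coefficient on C6, which is probably mistaken, since such a push usually makes that orbital larger on C7. The forecaster mistakenly argued that the highest filled orbital of the ring molecule would be concentrated on C8, when in fact it is largest on O5, and from that premise it concluded that C8 would seek C6. The forecaster reasoned that joining C8 to C7 would press the chain against the ring and that oxygen would accept the chain easily. The forecaster expected that the substituted carbon at oxygen path would have the lower barrier, and it guessed a definite size for the gap.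

Unless something else is named, barriers are counted from the separated molecules and given in electronic energy, in the gas phase, at ωB97M-V/def2-TZVP//B3LYP-D3(BJ)/def2-SVP. On the order of the two barriers, the blind forecast that the substituted carbon at oxygen path would have the lower barrier holds: the barrier in electronic energy above the separated molecules at ωB97M-V/def2-TZVP//B3LYP-D3(BJ)/def2-SVP in the gas phase on the substituted carbon at oxygen path, 10.4 kcal/mol, is lower than that on the substituted carbon at carbon path, 11.8 kcal/mol. The blind forecast of 2.5 kcal/mol for the gap by which the substituted carbon at oxygen path would lie below the other, both barriers taken in electronic energy above the separated molecules at ωB97M-V/def2-TZVP//B3LYP-D3(BJ)/def2-SVP in the gas phase, came out 1.1 kcal/mol too large, which counts as a hit.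

What stands on the board now? The barrier in electronic energy above the separated molecules at ωB97M-V/def2-TZVP//B3LYP-D3(BJ)/def2-SVP in the gas phase of the substituted carbon at carbon path lies 1.4 kcal/mol above that of the substituted carbon at oxygen path, and the substituted carbon at oxygen path is favoured over the substituted carbon at carbon path, of the paths computed.

So what sets the two transition states apart? Look at the new bonds. Charges are IAO charges and bond orders are Wiberg bond orders in the IAO basis, at B3LYP-D3(BJ)/def2-SVP. The transition state is early in both paths. Begin with the pair C8-C7 and O5-C6: C8-C7 has made 33% of its change in bond order at the transition state of the substituted carbon at carbon path, and O5-C6 has made 33% of its change in bond order. At the transition state of the substituted carbon at carbon path, C8-C7 and O5-C6 are about equally far along. Turn then to the pair C8-C6 and O5-C7: C8-C6 has made 36% of its change in bond order at the transition state of the substituted carbon at oxygen path, and O5-C7 has made 27% of its change in bond order.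

And the charges? Take the two ends of the ring molecule, one atom at a time. The charge on C8 at the transition state of the substituted carbon at oxygen path, -0.03 e, and that at the transition state of the substituted carbon at carbon path, -0.04 e, are about the same. At the oxygen end, the charge on O5 at the transition state of the substituted carbon at oxygen path, -0.45 e, is more negative than that at the transition state of the substituted carbon at carbon path, -0.41 e.

Now move across to the two carbons of the former triple bond. The calculation places a charge of -0.28 e on C6 at the transition state of the substituted carbon at oxygen path and a charge of 0.01 e on C7. Beside these stand a charge of -0.16 e on C6 at the transition state of the substituted carbon at carbon path and a charge of -0.12 e on C7.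

What about the far side of each path, the two products you drew at the start? The reaction energy in electronic energy between the separate, relaxed molecules of the two sides at ωB97M-V/def2-TZVP//B3LYP-D3(BJ)/def2-SVP in the gas phase on the substituted carbon at oxygen path, -52.6 kcal/mol, is lower than that on the substituted carbon at carbon path, -49.0 kcal/mol.

One thing remains for you to compare, the barriers at the level used for the geometries: the barrier in electronic energy above the separated molecules at B3LYP-D3(BJ)/def2-SVP in the gas phase on the substituted carbon at carbon path, 6.3 kcal/mol, is higher than that on the substituted carbon at oxygen path, 3.9 kcal/mol.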